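`Cl/[CH:3]=[CH:4]\[CH:7]=[CH2:2].COC(=O)[C:9](F)=[CH2:1]`

One group is all that separates these two reactions, and it sits on C9: a fluorine atom in the fluoro member, a hydroxymethyl group in the hydroxymethyl member. In both, the chlorinated diene `[CH2:2]=[CH:7]/[CH:4]=[CH:3]\Cl` meets an alkene that carries an ester group on C9. That alkene is `[CH2:1]=[C:9](F)C(=O)OC` in the fluoro member and `C=C(CO)C(=O)OC` in the hydroxymethyl member.

Where does the group stand relative to the reacting atoms? Right on one of them. C9 gains a bond to C2, the methylene end of the diene, and C2-C9 forms. At the other end, C1 bonds to C3, the carbon that carries the chlorine, and C3-C1 forms. You can count the new ring in either product: six atoms.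

So two questions are open. What does the swap do to the barrier? And what does it do to each new bond at the transition state?

Take the barrier now, and note the convention for everything that comes: energies are given in electronic energy at ωB97M-V/def2-TZVP//B3LYP-D3(BJ)/def2-SVP in the gas phase, unless something else is named, and a barrier is counted from the separated molecules. In the calculation, the barrier in electronic energy above the separated molecules at ωB97M-V/def2-TZVP//B3LYP-D3(BJ)/def2-SVP in the gas phase of the hydroxymethyl member lies 1.1 kcal/mol below that of the fluoro member.

Now the transition states, with one more convention: by bond order is meant the Wiberg bond order in the IAO basis, at B3LYP-D3(BJ)/def2-SVP. The group stands on C9. The bond to ask about next is C2-C9. How long is it in each optimised structure? Here, C2-C9 at the transition state of the hydroxymethyl member, 2.51 Å, is longer than that bond at the transition state of the fluoro member, 2.43 Å.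

And the other new bond, C3-C1, and the progress of both bonds? The two members are about the same in the C3-C1 distance, the share of its change in bond order that C2-C9 has made and the share of its change in bond order that C3-C1 has made, all at the transition state.

How do the two distances stand inside each member? C2-C9 at the transition state of the fluoro member, 2.43 Å, is longer than C3-C1, 2.11 Å, and C2-C9 at the transition state of the hydroxymethyl member, 2.51 Å, is longer than C3-C1, 2.09 Å. Which bond has come further in the hydroxymethyl member? The computed bond orders answer it: at the transition state of the hydroxymethyl member, C3-C1 is further along than C2-C9. And where on the path do these saddle points lie? The transition state is early in both members.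

Now look past the saddle points to the products, `COC(=O)[C@@:9]1(F)[CH2:2][CH:7]=[CH:4][C@H:3](Cl)[CH2:1]1` and `COC(=O)[C@@:9]1(CO)[CH2:2][CH:7]=[CH:4][C@H:3](Cl)[CH2:1]1`, with C7-C4 as the double bond of the ring. Where does the step end? By the calculation, the reaction energy in electronic energy between the separate, relaxed molecules of the two sides at ωB97M-V/def2-TZVP//B3LYP-D3(BJ)/def2-SVP in the gas phase for the fluoro member, -48.9 kcal/mol, is lower than that for the hydroxymethyl member, -46.4 kcal/mol.

One last look at the barriers, from the method that made the geometries. Set what comes beside the gap you met above: in the calculation, the barrier in electronic energy above the separated molecules at B3LYP-D3(BJ)/def2-SVP in the gas phase for the hydroxymethyl member, 14.5 kcal/mol, is lower than that for the fluoro member, 17.1 kcal/mol. With the geometries unchanged, a better level, ωB97M-V/def2-TZVP, gives barriers of 23.9 kcal/mol for the hydroxymethyl member and 24.9 kcal/mol for the fluoro member.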